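Start with the groups on the reacting carbons in `Cl[c:6]1o[cH:2][cH:8][cH:4]1.CO/[CH:9]=[CH:7]/C#N>>CO[C@H:9]1[C@@H:2]2O[C@@:6](Cl)([CH:4]=[CH:8]2)[C@@H:7]1C#N`. The step drawn here, read from left to right, is a Diels-Alder reaction. The furan partner, `Cl[c:6]1[cH:4][cH:8][cH:2]o1`, carries a chlorine on C6, and C6 is also bonded to the ring oxygen and to C4. The other carbon on the ring oxygen, C2, carries a hydrogen and is bonded to C8. The alkene partner, `CO/[CH:9]=[CH:7]/C#N`, has a methoxy group and a hydrogen on C9 and a cyano group and a hydrogen on C7, and the methoxy and cyano groups stand trans across the double bond as drawn. Two new bonds appear on the product side. C6-C7 forms between the chlorine-bearing carbon and the cyano-bearing carbon. C2-C9 forms between the ring carbon with the hydrogen and the methoxy-bearing carbon. C6-C4 drops to a single bond, and C8-C2 drops to a single bond. C4-C8 rises to a double bond. C7-C9 drops to a single bond. The product, `CO[C@@H:9]1[C@@H:7](C#N)[C@:6]2(Cl)[CH:4]=[CH:8][C@H:2]1O2`, is a bicycle: a six-membered carbon ring of C2, C9, C7, C6, C4 and C8, with the furan oxygen as a bridge between C2 and C6. The energies are electronic, in the gas phase; both levels are run on one set of geometries, from B3LYP-D3(BJ)/def2-SVP; by reaction energy is meant the difference between the separate, relaxed molecules of the two sides. From B3LYP/def2-SVP to B3LYP-D3(BJ)/def2-SVP this step's reaction energy goes from 5.7 kcal/mol to -3.2 kcal/mol, a shift of -8.9 kcal/mol; the reaction energy's sign turns between the two levels. For this class (4,069 counted steps), the median shift is -9.3 kcal/mol, with eight of ten between -11.3 kcal/mol and -7.7 kcal/mol; this step is among those counted and lies inside that span. With a further step of this class in hand, the estimate of the reaction energy at B3LYP-D3(BJ)/def2-SVP is the value at B3LYP/def2-SVP less 9.3 kcal/mol, give or take 2.0 kcal/mol, that span's farthest reach from its median; the margin tells how well the one level can stand in for the other in this class, not how accurate either is. For this step the rule yields 5.7 kcal/mol less 9.3 kcal/mol, that is -3.6 kcal/mol, where B3LYP-D3(BJ)/def2-SVP gives -3.2 kcal/mol, 0.4 kcal/mol away, inside the margin.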